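Student: How high is the barrier for this step, and what does its transition state look like?

Tutor: Read the groups off the drawing, `C1(=O)C(OC)=C(OC)[C@@]23c4c(cc(c(OC)c4OC)OC)C[C@@]2([C@@H](C)[C@@H](OC(=O)C[N:2]2CCCC2)C3=C1)C.[CH3:1][Cl:9]>>COC1[C@@]23C(=CC(C=1OC)=O)[C@@H]([C@@H]([C@]3(Cc1c2c(c(OC)c(c1)OC)OC)C)C)OC(=O)C[N+:2]1(CCCC1)[CH3:1].[Cl-:9]`. On the left, N2 is neutral and carries three carbons: two ring carbons and a methylene carbon joined to the ester group. The oxygen of that ester sits on a large ring framework, which also bears methoxy groups and a ketone. C1 carries three hydrogens and Cl9. On the right, N2 has a formal positive charge and Cl9 stands alone as chloride. So N2-C1 forms and C1-Cl9 breaks.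

What happens here is an SN2 attack on an alkyl halide by a tertiary amine.

The forecaster reasoned that two neutral molecules giving separated ions should make the transition state costly. The forecaster thought the ester group would pull electron density from N2 through the methylene link and raise the barrier a little. It expected the polar groups of the substrate to help by stabilizing the developing ammonium centre. The forecaster judged that tertiary amines should sit at the low end of the barriers of small amines with chloromethane. The forecaster expected C1-Cl9 to be stretched well beyond its normal length because the chloride would have to be substantially separated. It expected N2-C1 to be clearly longer than a normal ammonium bond.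

Now the geometry. Two yardsticks help here, C1-Cl9 measuring 1.79 Å at the reactant end and N2-C1 measuring 1.50 Å in the path's last minimum. The computed saddle point has lengths of 1.95 Å for N2-C1 and 2.35 Å for C1-Cl9 at the saddle point. On the forming bond, the guess of 2.02 Å for N2-C1 ended up 0.07 Å too long. The guess of 2.40 Å for C1-Cl9 ended up 0.05 Å too long.

What about the bonding there? Charges and Wiberg bond orders were taken from GFN2-xTB. The saddle point carries a bond order of 0.42 for N2-C1 in the transition structure and a bond order of 0.48 for C1-Cl9.

Which molecule gives charge, and which receives it? The substrate has given up charge at the saddle point, and the chloromethane has taken up charge at the saddle point.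

That leaves your question on the height. The neural network potential OrbMol v2 provided both geometries and energies. Gas-phase electronic energy is meant, measured from the separate molecules, where nothing else is named. The calculation gives a barrier of 22.3 kcal/mol. The blind guess of 23.0 kcal/mol for the barrier lay 0.7 kcal/mol too high. One starting conformer stands behind the barrier. The potential aims to copy ωB97M-V in def2-TZVPD.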